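Which groups sit on or next to the reacting atoms in `[CH:2]#[N+:1][S-:8].C[C:9](C)=[CH:4]c1cccc(Cl)c1>>C[C:9]1(C)[S:8][N:1]=[CH:2][C@H:4]1c1cccc(Cl)c1`? The step drawn here, read from left to right, is a 1,3-dipolar cycloaddition of a nitrile sulfide to an alkene.

What does the nitrile sulfide bring to the step? In `[CH:2]#[N+:1][S-:8]` a chain of three atoms runs from C2 through N1 to S8. C2 carries a hydrogen as its one substituent and is tied to N1 by a triple bond. N1 bears the formal positive charge. S8 stands at the end of the chain, bears the formal negative charge and carries no substituent.

What does the alkene bring? In `C[C:9](C)=[CH:4]c1cccc(Cl)c1` the double bond joins C4 and C9. C9 carries two methyl groups and no hydrogen. C4 carries a hydrogen and a phenyl ring, and that ring has a chlorine at its meta position.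

Which atoms become joined? Two bonds form, and each links one end of the three-atom chain to one carbon of the alkene. C2-C4 forms between the hydrogen-bearing carbon of the nitrile sulfide and the aryl-bearing carbon of the alkene. S8-C9 forms between the sulfur and the carbon with the two methyl groups.

What happens to the bonds already there? C4-C9 drops to a single bond. C2-N1, drawn triple in the nitrile sulfide, is drawn double in the product.

What is new in the product? The structure `C[C:9]1(C)[S:8][N:1]=[CH:2][C@H:4]1c1cccc(Cl)c1` holds a five-membered ring with sulfur and nitrogen as neighbours. C9 now bears S8 beside its two methyl groups, C4 is a drawn stereocentre, and the formal charges are gone.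

On geometries from B3LYP-D3(BJ)/def2-SVP throughout: electronic energies in the gas phase, with barriers from the separated molecules. This step's barrier reads 14.7 kcal/mol at B3LYP/def2-SVP and 5.2 kcal/mol at B3LYP-D3(BJ)/def2-SVP, a move by -9.5 kcal/mol. Among the 453 steps of its class computed alike the median move is -9.6 kcal/mol; between -11.5 kcal/mol and -7.5 kcal/mol lie eight of ten: this step lies inside that span. The barrier at B3LYP/def2-SVP with the class's median added came within 2.1 kcal/mol of the barrier at B3LYP-D3(BJ)/def2-SVP in eight of ten or more of these steps: allow for as much on a next step of the class. For this step too the sum came within the allowance: 5.1 kcal/mol, 0.1 kcal/mol from its barrier at B3LYP-D3(BJ)/def2-SVP.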